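Look at the two sides of this step and at what sits on the reacting atoms: `FC(F)(F)[C:3]#[CH:1].C[B:5](Cl)[Cl:6]>>C[B:5](Cl)/[CH:1]=[C:3](/C(F)(F)F)[Cl:6]`. As drawn, from left to right, this step is a haloboration of an alkyne, boron and the halogen adding to one side over four centres.

What do you have on the left? One molecule is an alkyne, `[CH:1]#[C:3]C(F)(F)F`. Its terminal carbon, C1, carries a hydrogen, and its inner carbon, C3, carries a trifluoromethyl group. The other molecule, `C[B:5](Cl)[Cl:6]`, is a borane with a methyl group and two chlorine atoms on B5, and you call one of those chlorines Cl6.

And on the right? You have one molecule, the alkene `C[B:5](Cl)/[CH:1]=[C:3](\[Cl:6])C(F)(F)F`. Here C1 carries B5 and a hydrogen, while B5 carries a methyl group and one chlorine. C3 carries Cl6 and the trifluoromethyl group. As drawn, the trifluoromethyl group stands trans to B5 across the double bond.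

Which bonds are new? C1-B5 forms, and C3-Cl6 forms. Which bond is gone? B5-Cl6 breaks, and Cl6 passes from B5 to C3. C1-C3, a triple bond in the alkyne, is a double bond in the product. Now count the neighbours of B5: you find three on each side. Each of C1 and C3 has one neighbour on the right that it lacks on the left.

All energies are electronic energies in the gas phase; reaction energies are differences between the separate, relaxed molecules of the two sides; one set of geometries, optimised at B3LYP-D3(BJ)/def2-SVP, serves both levels. For this step the calculation gives a reaction energy of -23.3 kcal/mol at B3LYP-D3(BJ)/def2-SVP and of -19.9 kcal/mol at ωB97M-V/def2-TZVP, a shift of +3.4 kcal/mol. In this class, with 62 steps counted, the shift has its median at +3.8 kcal/mol; +2.6 kcal/mol to +4.3 kcal/mol holds eight of ten; this step, one of those counted, lies inside that span. With a further step of this class in hand, its reaction energy at B3LYP-D3(BJ)/def2-SVP plus 3.8 kcal/mol stands for the one at ωB97M-V/def2-TZVP, with a margin of 1.2 kcal/mol (how far that span reaches from its median); it is the shift's spread that the margin measures: how near either level comes to the true value is another matter. For this step the rule yields -23.3 kcal/mol plus 3.8 kcal/mol, that is -19.5 kcal/mol; at ωB97M-V/def2-TZVP the calculation gives -19.9 kcal/mol, a gap of 0.4 kcal/mol, inside the margin.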